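`Fc1cccc([C:1]#[N+:4][O-:3])c1.C[C:7]#[CH:6]>>C[c:7]1[c:1](-c2cccc(F)c2)[n:4][o:3][cH:6]1`

`Fc1cccc([C:1]#[N+:4][O-:3])c1.FC(F)(F)[C:7]#[CH:6]>>Fc1cccc(-[c:1]2[n:4][o:3][cH:6][c:7]2C(F)(F)F)c1`

Read from left to right, both reactions drawn here are of one class: each is a 1,3-dipolar cycloaddition of a nitrile oxide to an alkyne.

The methyl member and the trifluoromethyl member differ at one place: the group on C7 of the alkyne, a methyl group in the methyl member and a trifluoromethyl group in the trifluoromethyl member. The nitrile oxide is the same molecule in both. It is a benzene ring with a fluorine meta to the ring position that carries C1, and attached there is a chain of three atoms: C1, N4 and O3. C1 is triple-bonded to N4, N4 carries a formal plus charge and O3 a formal minus charge. The alkyne is propyne in the methyl member and trifluoropropyne in the trifluoromethyl member. Its triple bond runs between C6 and C7, and C6 is the terminal carbon, carrying a hydrogen.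

In both reactions two bonds form, C1-C7 and O3-C6, and as drawn no bond breaks. The varied group sits directly on a reacting atom: C7 is one end of the new bond C1-C7. The atoms C1, N4, O3, C6 and C7 close into a five-membered ring, and each product is an isoxazole. In each product the fluorophenyl ring is bonded to C1, the hydrogen remains on C6, and the varied group remains on C7, the ring neighbour of C1.

The numbers compared are electronic energies at B3LYP-D3(BJ)/def2-SVP; no structure is optimised anew in the solvent model: the geometries are the gas-phase ones; two barriers that lie 1.0 kcal/mol or less apart count as too close to call; both members' barriers are counted from the separated molecules.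

The methyl member comes to a barrier of 13.2 kcal/mol in the gas phase, the trifluoromethyl member to one of 7.2 kcal/mol; the gap is 6.0 kcal/mol, and the lower barrier is the trifluoromethyl member's.

The methyl member's barrier stands at 14.8 kcal/mol and the trifluoromethyl member's at 9.2 kcal/mol in a conductor-like polarizable continuum model of acetonitrile; between the two lies a gap of 5.6 kcal/mol, the trifluoromethyl member being the lower.

Set against the gas phase, the conductor-like model of acetonitrile moves the methyl member's barrier by +1.6 kcal/mol and the trifluoromethyl member's by +2.0 kcal/mol: the gap (the trifluoromethyl member's barrier less the methyl member's) goes from -6.0 kcal/mol to -5.6 kcal/mol and so moves by 0.4 kcal/mol.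

Taking the counted pairs of the class together, 244 pairs of 171 reactions, barriers move by 2.0 kcal/mol in the median, gaps by 0.4 kcal/mol, each taken without its sign; in eight of ten pairs the gap moves by 0.9 kcal/mol at most; of the 130 pairs whose gap is called in the gas phase, the order in the conductor-like model of acetonitrile is the same in 107, the reverse in none and too close to call in 23; this pair is one of those counted.

As for a further pair of this class, the gap in the gas phase carries over to the conductor-like model of acetonitrile as it is, within 0.9 kcal/mol in eight cases of ten; a barrier by itself moves by 2.0 kcal/mol in the median, at least twice as far as a gap (0.4 kcal/mol); what is counted is what the change of medium does to a pair's gap, not the error of the continuum model.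

This pair's own move of the gap, 0.4 kcal/mol, lies within the 0.9 kcal/mol that covers eight cases of ten; and the order stands: the lower barrier is the trifluoromethyl member's in the gas phase and in the conductor-like model of acetonitrile.

How often such an estimate holds was counted on some computed cases of the class; for further cases it may hold less often.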